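I begin at the reactant end, with the structures. The step: `CO[c:8]1nc[cH:9][n:6][n:3]1.CC(C)C[C:7]#[CH:4]>>CO[c:8]1nc[cH:9][cH:4][c:7]1CC(C)C.[N:6]#[N:3]`. The step drawn here, read from left to right, is a Diels-Alder reaction of a triazine or pyridazine with an alkyne in which dinitrogen leaves in the same kinetic step. From the saddle point the path followed at this level leads down to the aromatic ring and dinitrogen and passes the bicyclic adduct's geometry without stopping at a minimum.

I read the left side. One partner is `CO[c:8]1nc[cH:9][n:6][n:3]1`. I count its ring: six atoms, three of them nitrogen. N3 and N6 sit next to each other. C8 is bonded to N3 and to the third nitrogen, and it carries the methoxy group. C9 is bonded to N6 and carries a hydrogen. The other partner is `[CH:4]#[C:7]CC(C)C`. C4 is the end carbon of the triple bond and carries a hydrogen. C7 is the inner carbon of that triple bond and carries the isobutyl group.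

Now I read the right side. `CO[c:8]1nc[cH:9][cH:4][c:7]1CC(C)C` has a six-membered ring with one nitrogen. C4 and C7 stand in that ring. C8 and C9 stand in it too. The other product, `[N:6]#[N:3]`, holds N3 and N6 and nothing else. So I can name the changes. C8-C7 forms. C9-C4 forms. C8-N3 breaks. N6-C9 breaks. Two new bonds and two lost, and I follow these four along the path.

I fix my terms. Unless something else is named, barriers are counted from the complex of the two partners and given in electronic energy, in the gas phase, at B3LYP-D3(BJ)/def2-SVP. The bond orders are of Wiberg's kind, in the IAO basis.

I put my eye on C8, C9, C7 and C4. 2% of the way along the stretch of the path in which the bonds change, the electronic energy at B3LYP-D3(BJ)/def2-SVP in the gas phase lies 21.7 kcal/mol above the complex of the two partners; C8-C7 measures 2.55 Å (bond order 0.08), C9-C4 measures 2.33 Å (0.13), C8-N3 measures 1.36 Å (1.30), N6-C9 measures 1.35 Å (1.38).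

Where does the transition state lie? 17% of the stretch of the path in which the bonds change lies before the transition state. The saddle point is the top of the climb, and the calculation gives a 29.6 kcal/mol barrier at B3LYP-D3(BJ)/def2-SVP in the gas phase, in electronic energy, above the complex of the two partners. Beside that stands a 31.7 kcal/mol barrier at ωB97M-V/def2-TZVP//B3LYP-D3(BJ)/def2-SVP in the gas phase, in electronic energy, above the complex of the two partners.

How far have the four bonds moved in bond order there? At the transition state the four forming and breaking bonds stand, on average, at 20% of their change in bond order; under 40% counts as early and over 60% as late, so it is early; the per cent of the stretch measures something else, the place on the way.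

Now the sequence. Do the bonds change together or one after the other? Along the path C9-C4 changes before C8-N3, and along the path C8-C7 changes before N6-C9. I compare the two breaking bonds with each other. Along the path N6-C9 and C8-N3 change together.

Where along the stretch do C8-C7 and C9-C4 pass the middle of their change? C8-C7 has made half of its change by 35% of the stretch of the path in which the bonds change, and C9-C4 has made half of its change by 26% of that stretch. And C8-N3 and N6-C9? C8-N3 has made half of its change by 69% of that stretch, and N6-C9 has made half of its change by 67% of that stretch. The path runs in two stages through a single transition state, with no minimum between them.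

I take N3 and N6 next, with their bonds to C8 and C9. 75% of the way along the stretch of the path in which the bonds change, the electronic energy at B3LYP-D3(BJ)/def2-SVP in the gas phase lies 15.5 kcal/mol below the complex of the two partners; C8-C7 measures 1.49 Å (bond order 1.05), C9-C4 measures 1.47 Å (1.14), C8-N3 measures 1.78 Å (0.54), N6-C9 measures 1.82 Å (0.54). The point at 75% of that stretch is not the path's end: its energy stands 76.8 kcal/mol above the minimum at the product end of the path. The step as drawn carries a reaction energy of -92.3 kcal/mol at B3LYP-D3(BJ)/def2-SVP in the gas phase, in electronic energy, between the minima at the two ends of the path.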